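`CCC[Si-:6](CCC)[S@H+:8]CC`

Two propyl groups sit on Si6, and an ethyl group and H8 sit on S8. The step is drawn as `CCC[Si-:6](CCC)[S@H+:8]CC>>CCC[SiH:6](CCC)[S:8]CC`.

The step drawn here, read from left to right, is a shift of a hydrogen from sulfur to silicon in the Lewis adduct of a silylene with a single thiol molecule, the second half of the insertion into the S-H bond, computed in the gas phase.

What does each reacting atom carry in the reactant? Si6 has three bonds, to the two propyl carbons and to S8, and it bears a formal negative charge. S8 also has three bonds, to Si6, to the ethyl carbon and to H8, and it bears a formal positive charge. The two charges stand on directly bonded atoms, and the molecule as a whole is neutral.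

Which bonds change as drawn? H8 is the atom that moves between the two centres: S8-H8 breaks, and Si6-H8 forms.

What is new in the product? Si6 now bears four bonds, the former H8 among them, and S8 bears two. Neither atom carries a formal charge.

Both barriers are electronic energies in the gas phase, counted from the reactant at its lowest located minimum, on geometries from B3LYP-D3(BJ)/def2-SVP.

At M06-2X/def2-TZVP this step's barrier is 14.0 kcal/mol, at ωB97M-V/def2-TZVP 14.8 kcal/mol: a move by +0.8 kcal/mol. The median move among 141 steps of its class computed alike is +1.0 kcal/mol; eight of ten are found in the span from +0.7 kcal/mol to +1.3 kcal/mol: this step lies inside that span. The barrier at ωB97M-V/def2-TZVP of a next step computed alike is estimated by its barrier at M06-2X/def2-TZVP with the class's median added, give or take 0.3 kcal/mol: eight of ten or more of the steps counted came within the allowance. With nothing added this step's barriers at M06-2X/def2-TZVP and at ωB97M-V/def2-TZVP lie 0.8 kcal/mol apart; the sum comes to 15.0 kcal/mol with the median, 0.2 kcal/mol away: within the allowance. The 141 steps counted include this step.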